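`[H]/[C-:8]=C(\O)[N+:7](=C)[CH:4]=C`

On the left of the arrow, C8 stands next to a carbon that carries a hydroxyl group, and C4, the inner carbon of a vinyl group, sits directly on N7: `[H]/[C-:8]=C(\O)[N+:7](=C)[CH:4]=C>>C=[CH:4]/[CH:8]=C(/O)[N:7]=C`. Sorted by what happens to the bonds, this step stands with steps that start from one molecule, from a public data set, recomputed alike, in which likewise a carbon-carbon bond forms and a carbon-nitrogen bond breaks. Of a structure only the changing bonds, and which of them have an atom in common, decide on membership; 10 non-hydrogen atoms is the largest member's size.

What is the reactant? It is a single open-chain molecule that carries two formal charges, a minus on C8 and a plus on N7. C8 bears one hydrogen and is joined by a double bond to the hydroxyl-bearing carbon, and that carbon is bonded to N7.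

What else does N7 carry? Besides the hydroxyl-bearing carbon it holds a methylene end by a double bond and C4 by a single bond. C4 bears one hydrogen, and its double bond runs to the terminal methylene of the vinyl group.

Which bonds change? C8-C4 forms and C4-N7 breaks in the same step, and the vinyl group passes from N7 to C8.

What is new in the product? C8 now bears the vinyl group beside its hydrogen, and both formal charges are gone, which leaves N7 neutral with two neighbours, the methylene end and the hydroxyl-bearing carbon.

Electronic energies in the gas phase, barriers from the minimum at the reactant end of the path; both levels on geometries from B3LYP-D3(BJ)/def2-SVP.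

This step's barrier reads 17.1 kcal/mol at B3LYP/def2-SVP and 17.3 kcal/mol at B3LYP-D3(BJ)/def2-SVP, a move by +0.2 kcal/mol. Its class, 155 steps computed alike, has a median of +0.3 kcal/mol for that change, with eight of ten from -0.3 kcal/mol to +0.8 kcal/mol: this step lies inside that span. A small median move, +0.3 kcal/mol: the allowance is what to mind; for a next step computed alike expect the barrier at B3LYP-D3(BJ)/def2-SVP within 0.6 kcal/mol of its barrier at B3LYP/def2-SVP plus the class's median: the sum lay that near in eight of ten or more of the steps counted. If nothing is added, this step's barrier at B3LYP/def2-SVP is 0.2 kcal/mol off the one at B3LYP-D3(BJ)/def2-SVP; once the median is added the distance is 0.1 kcal/mol (the sum: 17.4 kcal/mol): within the allowance. This step is itself among the 155 steps counted.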